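Which groups sit on or next to the reacting atoms of `COc1ccc(/[CH:4]=[N+:7](/C)[O-:6])cc1.FC(F)(F)[C:3]#[CH:1]>>COc1ccc([C@H:4]2[N:7](C)[O:6][C:3](C(F)(F)F)=[CH:1]2)cc1`?

The step drawn here, read from left to right, is a 1,3-dipolar cycloaddition of a nitrone to an alkyne.

What does the nitrone bring? Its carbon, C4, carries one hydrogen and a benzene ring, and that ring has a methoxy group at the position opposite C4. A double bond joins C4 to N7. The nitrogen N7 carries a methyl group and the oxygen O6. As drawn, N7 has a formal positive charge and O6 a formal negative charge, and O6 has no other bonding partner.

What does the alkyne bring? It has two reacting carbons joined by a triple bond. C3 carries the trifluoromethyl group, and C1 is the terminal carbon, with one hydrogen on it. The three fluorine atoms all stand on the carbon next to C3, and the alkyne has no other substituent.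

Which atoms are joined? The nitrone offers the three-atom unit C4, N7, O6, and its two ends are the atoms that bond to the alkyne. C4 bonds to C1, the carbon with the hydrogen, and C4-C1 is a new bond. O6 bonds to C3, the carbon with the trifluoromethyl group, and O6-C3 is the second new bond. C4-N7 drops to a single bond, and C1-C3 drops to a double bond. N7-O6 is drawn as a single bond on both sides of the arrow.

What is new in the product? A five-membered ring now holds N7 and O6 as neighbours. C4 is a stereocentre, drawn as one configuration, and the formal charges are gone.

Both barriers are electronic energies in the gas phase, counted from the separated molecules, on geometries from B3LYP-D3(BJ)/def2-SVP. +5.5 kcal/mol: by so much this step's barrier moves from B3LYP-D3(BJ)/def2-SVP, 6.6 kcal/mol, to B3LYP-D3(BJ)/def2-TZVP, 12.1 kcal/mol. The 194 steps of its class computed alike show +4.6 kcal/mol in the median for that change, eight of ten between +3.8 kcal/mol and +5.4 kcal/mol: this step lies over the upper end of that span. A next step of this class computed alike: its barrier at B3LYP-D3(BJ)/def2-SVP plus the class's median, give or take 0.8 kcal/mol, is what to expect at B3LYP-D3(BJ)/def2-TZVP: it held in eight of ten or more of these steps. Held against this step: the sum, 11.2 kcal/mol, lies 0.9 kcal/mol from the barrier at B3LYP-D3(BJ)/def2-TZVP, 12.1 kcal/mol: outside the allowance.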